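Notes to self on `CC(=O)[C:3]#[N+:7][O-:9].C[C:8]#[C:1]C(F)(F)F>>CC(=O)[c:3]1[n:7][o:9][c:8](C)[c:1]1C(F)(F)F`. Start with what sits where. In `CC(=O)[C:3]#[N+:7][O-:9]` the carbon C3 carries an acetyl group and is joined to N7, which bears the formal positive charge, and O9 bears the negative one. In `C[C:8]#[C:1]C(F)(F)F` C1 carries the trifluoromethyl group and C8 a methyl group. C3-C1 forms and O9-C8 forms, so a ring closes. The reacting atoms C3, N7, O9, C8 and C1 make a ring of five at the transition state. The product is `CC(=O)c1noc(C)c1C(F)(F)F`, with acetyl, trifluoromethyl and methyl on neighbouring ring carbons.

Before any number, the reasoning from structures alone. The forecaster reasoned that the trifluoromethyl group polarises the alkyne in a way that suits this pairing of ends. It thought that the acetyl group makes C3 a better electrophile, but that it should also weaken O9 as a nucleophile. The forecaster judged both partners short of electrons, so the orbital match was expected to be mediocre and the climb somewhat above that of a plain nitrile oxide with a plain alkyne. Counting from the bound pair of reactants should, in the forecaster's view, add a bit on top. For the energy released, the forecaster argued that pi bonds are traded for two sigma bonds within a stable ring, so the step should be strongly downhill.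

Convention for what comes next: energies are given in electronic energy at ωB97M-V/def2-TZVP//B3LYP-D3(BJ)/def2-SVP in the gas phase, unless something else is named, and a barrier is counted from the complex of the two partners. For this saddle point the calculation finds a barrier in electronic energy above the complex of the two partners at ωB97M-V/def2-TZVP//B3LYP-D3(BJ)/def2-SVP in the gas phase that comes to 18.8 kcal/mol. On the height of the climb, the blind forecast of 14.0 kcal/mol for the barrier in electronic energy above the complex of the two partners at ωB97M-V/def2-TZVP//B3LYP-D3(BJ)/def2-SVP in the gas phase was 4.8 kcal/mol too low. From end to end the path has a reaction energy in electronic energy between the minima at the two ends of the path at ωB97M-V/def2-TZVP//B3LYP-D3(BJ)/def2-SVP in the gas phase that comes to -79.8 kcal/mol. The blind forecast of -66.0 kcal/mol for the reaction energy in electronic energy between the minima at the two ends of the path at ωB97M-V/def2-TZVP//B3LYP-D3(BJ)/def2-SVP in the gas phase was 13.8 kcal/mol too high.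

Now the same saddle point quoted at other levels. Keeping the structures of the saddle point and of the minima on both sides as B3LYP-D3(BJ)/def2-SVP gave them, the barrier in electronic energy above the complex of the two partners in the gas phase is 16.4 kcal/mol at B3LYP-D3(BJ)/def2-SVP, 21.6 kcal/mol at M06-2X/def2-TZVP, 16.2 kcal/mol at PBE0-D3(BJ)/def2-SVP, 20.6 kcal/mol at ωB97X-D/def2-TZVP and 18.8 kcal/mol at ωB97M-V/def2-TZVP. Shifts against the geometry's own level, one at a time: going from B3LYP-D3(BJ)/def2-SVP to M06-2X/def2-TZVP//B3LYP-D3(BJ)/def2-SVP, in electronic energy in the gas phase, raises the barrier, counted from the complex of the two partners, by 5.1 kcal/mol. Next, going from B3LYP-D3(BJ)/def2-SVP to ωB97X-D/def2-TZVP//B3LYP-D3(BJ)/def2-SVP, in electronic energy in the gas phase, raises the barrier, counted from the complex of the two partners, by 4.2 kcal/mol. And the remaining one: going from B3LYP-D3(BJ)/def2-SVP to PBE0-D3(BJ)/def2-SVP//B3LYP-D3(BJ)/def2-SVP, in electronic energy in the gas phase, moves the barrier, counted from the complex of the two partners, by 0.2 kcal/mol, which counts as about the same.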